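How high is the barrier for this one step? I begin with the drawing: `[C:5](C)([O:8][C@H:2](Cn1ncnc1)[CH2:6]n1c(C)ncc1[N+]([O-])=O)=[O:1]>>[O:8]=[C:5](C)[OH:1].c1(n(/[CH:6]=[CH:2]\Cn2ncnc2)c([N+](=O)[O-])cn1)C`. Read left to right, the step is a loss of acetic acid from an acetate. I list the changes. O1-H6 forms. O8-C2 breaks. C6-H6 breaks. C5-O1 falls to a single bond. C5-O8 becomes double. C2-C6 rises to a double bond.

Now the neighbours. C6 carries H6 and is bonded to a nitrogen of a five-membered ring with two nitrogens. That ring bears a methyl group and a nitro group. C2 carries O8 and a methylene group, and the methylene group holds a five-membered ring with three nitrogens. O1 and O8 both sit on C5, which also bears a methyl group. So O1 is the atom that takes H6, and O8 is the atom that leaves C2.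

I have two questions. How far apart are these atoms at the transition state? How much bond remains in each pair? My references for the two breaking bonds are O8-C2 measuring 1.44 Å at the path's reactant end and C6-H6 measuring 1.08 Å in the path's first minimum. For the new bond, my reference is O1-H6 measuring 0.99 Å at the path's end. The saddle point shows lengths of 1.18 Å for O1-H6 and 1.91 Å for O8-C2 and 1.45 Å for C6-H6 at the saddle.

Bond orders are Wiberg values, from GFN2-xTB. For the bonds that form and break, I read a bond order of 0.49 for O1-H6 at the saddle, a bond order of 0.38 for O8-C2 and a bond order of 0.33 for C6-H6. For the bonds around C5 and for C2-C6, I read a bond order of 1.38 for C5-O1, a bond order of 1.48 for C5-O8 and a bond order of 1.36 for C2-C6.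

I have the structure. What does it cost? A neural network potential named OrbMol v2 gave energies and structures. The potential was fitted to ωB97M-V/def2-TZVPD. A small network taught on like steps at the potential's target DFT level corrected each electronic energy. For the energies, the measure is gas-phase electronic energy, from the path's first minimum. The calculation returns a 45.4 kcal/mol barrier. Where does the step finish? I read an energy of reaction of 1.3 kcal/mol from the first minimum to the last, with the products together as one complex. The path was followed from a single initial conformer. Zero-point energy is missing from the electronic energies, and a hydrogen moves in this step. A hydrogen bond that is not drawn joins the former H6 to a ring nitrogen at the end.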